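`CC(=O)[C:9]#[N+:8][O-:1].N#CC[N:3]=[CH2:4]`

An acetyl group sits on C9, the carbon end of the nitrile oxide `CC(=O)[C:9]#[N+:8][O-:1]`, and O1 at the opposite end of that unit bears no group. A cyanomethyl group sits on N3, the nitrogen of the imine `[CH2:4]=[N:3]CC#N`, and C4 at the other end of the imine is a methylene end with two hydrogens and no substituent. The reaction as drawn is `CC(=O)[C:9]#[N+:8][O-:1].N#CC[N:3]=[CH2:4]>>CC(=O)[C:9]1=[N:8][O:1][CH2:4][N:3]1CC#N`. The step drawn here, read from left to right, is a 1,3-dipolar cycloaddition of a nitrile oxide to an imine.

The reacting part of the nitrile oxide is the three-atom chain of C9, N8 and O1. C9 is joined to N8 by a triple bond, and O1 is joined to N8 by a single bond. N8 carries a formal positive charge, and O1 carries a formal negative charge. The carbonyl carbon of the acetyl group is the direct neighbour of C9. The reacting part of the imine is the double bond N3-C4. The direct neighbour of N3 outside that bond is the methylene carbon of the cyanomethyl group, and the cyano group is attached to that carbon.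

Two bonds form, one at each end of the three-atom chain. C9-N3 joins the acetyl-bearing carbon to the imine nitrogen, and O1-C4 joins the oxygen of the nitrile oxide to the methylene end of the imine. N3-C4 drops to a single bond. C9-N8 is drawn as a triple bond in the reactant and as a double bond in the product. N8-O1 is drawn as a single bond on both sides. The product `CC(=O)[C:9]1=[N:8][O:1][CH2:4][N:3]1CC#N` is an adduct of the two molecules and is drawn with no formal charges. Its new ring has five atoms, running C9, N8, O1, C4, N3 and closing at C9. In that ring, C9 still bears the acetyl group and N3 still bears the cyanomethyl group, while C4 remains a methylene carbon, now set between O1 and N3.

At the saddle point the reacting atoms form a ring of five atoms. How far have C9-N3 and O1-C4 come at that point, and where does this step stand among the steps of its class?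

A bond's progress is the share made of its change in Wiberg bond order from end to end of the path; the energies, electronic, in the gas phase, at B3LYP-D3(BJ)/def2-SVP, count from the complex of the two partners. The barrier comes to 12.9 kcal/mol, the reaction energy to -35.5 kcal/mol. The saddle point has C9-N3 at 2.02 Å (bond order 0.32) and O1-C4 at 2.72 Å (bond order 0.11). 20%: so far, on the mean, the two forming bonds have come at the saddle point; over 49 steps of the class, computed alike, the median is 24%, and the middle eight tenths run from 20% to 27%: this step lies at the lower edge of that span, within a point of its end. Up to a reaction energy of -33.2 kcal/mol, their median, these steps make up the more downhill half, with saddle points at a median of 23%; the other half at 25%: in this class the bonds have come less far at the saddle points of the more downhill steps; this step is of the more downhill half. Its class beside two others computed alike, in the order of their median reaction energies; each gives that median and the median of how far the bonds have come at the saddle points: a 1,3-dipolar cycloaddition of a nitrile imine to an imine, 42 steps: -52.4 kcal/mol, 21%; this step's class, 49 steps: -33.2 kcal/mol, 24%; a selenoxide syn elimination, 78 steps: -6.5 kcal/mol, 46%. On a next step of this step's class allow for 4 points to either side of the class's median: eight of ten or more of its steps lie within that; less far the more downhill that next step is.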